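What goes through your mind when you meet this drawing with nothing else in hand: `c1ccc([C:5]#[N+:4][CH2-:9])cc1.C=[C:1]=[CH2:8]>>C=[C:1]1[C:5](c2ccccc2)=[N:4][CH2:9][CH2:8]1`? The forecaster thought of reactivity. It reasoned that the molecule on the left should be very reactive. The step drawn here, read from left to right, is a 1,3-dipolar cycloaddition of a nitrile ylide to an alkene. Partner A is `[CH2-:9][N+:4]#[C:5]c1ccccc1`, which bears N4, C5 and C9, and partner B is `C=[C:1]=[CH2:8]`, which bears C1 and C8.

Now read the drawing with me, atom by atom. What does partner A look like? N4 stands between C5 and C9, with the formal positive charge on N4 and the formal negative charge on C9. C5 carries the phenyl ring. And partner B? C1 is the central carbon of the three, and C8 is one of its two end carbons. Which bonds have to form? C5-C1 and C9-C8 are the new bonds, C1-C8 drops to a single bond, and C5-N4 drops from a triple to a double bond. The other double bond of partner B stays in place as the methylene group on C1. The product holds a ring of five atoms, and the phenyl ring remains outside it.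

So what did the forecaster make of all this? The phenyl group on C5 was thought to stabilise partner A and to raise the barrier slightly. Even so, the forecaster expected a low climb from the complex of the two partners. How long should the forming bonds be at the saddle point? The forecaster reasoned that C1 would be the electrophilic site of partner B. It argued that C5 would carry the weight of the empty orbital. C9 would have to reach a terminal carbon with a smaller coefficient in the relevant orbital. From this the forecaster concluded that C9-C8 would stay the longer of the two. And the look of the transition state? A low barrier and a strongly exothermic ring closure should make it an early one, with both forming bonds still long.

Now open the calculation, and begin with the geometry. How long is C5-C1 at the saddle point? The optimised structure has C5-C1 measuring 2.38 Å at the transition state. The forecast of 2.25 Å for C5-C1 turned out 0.13 Å too short, which counts as a hit. Turn to C9-C8, where the same structure has C9-C8 measuring 2.60 Å. The forecast of 2.50 Å for C9-C8 turned out 0.10 Å too short, which counts as a hit. For scale, set beside these C5-C1 measuring 1.49 Å at the product end of the path and C9-C8 measuring 1.55 Å.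

How far have the bonds come? For that you want bond orders, and bond orders are Wiberg bond orders in the IAO basis and charges are IAO charges, at B3LYP-D3(BJ)/def2-SVP. In the saddle-point structure you read a bond order of 0.22 for C5-C1 at the transition state and a bond order of 0.21 for C9-C8. Two further bonds belong in the same view: you also read a bond order of 1.73 for C1-C8 and a bond order of 1.47 for C9-N4. On average the two forming bonds stand at 21% of their change in bond order. Compare the two forming bonds: at the transition state, C9-C8 and C5-C1 are about equally far along. Now the look of the whole saddle point. The blind forecast that the transition state would be early holds: the saddle point is early. And how do the bonds change along the path? Along the path the bonds change in one stage.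

Now for energies, and here is the convention you need: unless something else is named, barriers are counted from the complex of the two partners and given in electronic energy with zero-point energy, in the gas phase, at ωB97M-V/def2-TZVP//B3LYP-D3(BJ)/def2-SVP. What does it cost to bring each partner into its shape at the saddle point? The electronic distortion energy of partner A at B3LYP-D3(BJ)/def2-SVP in the gas phase, 9.7 kcal/mol, is larger than that of partner B, 6.9 kcal/mol. And what do the two distorted partners offer each other? The calculation finds an electronic interaction energy of -11.3 kcal/mol between the two distorted partners at the transition state at B3LYP-D3(BJ)/def2-SVP in the gas phase. Where do the frontier orbitals of the two partners stand? The gap from the HOMO of partner A to the LUMO of partner B at B3LYP-D3(BJ)/def2-SVP, 5.7 eV, and the gap from the HOMO of partner B to the LUMO of partner A at B3LYP-D3(BJ)/def2-SVP, 5.8 eV, are about the same. Where does the path end? The whole step comes out at a reaction energy that comes to -78.5 kcal/mol in electronic energy with zero-point energy between the minima at the two ends of the path at ωB97M-V/def2-TZVP//B3LYP-D3(BJ)/def2-SVP in the gas phase.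

Now the height of the climb, the number this class has been waiting for. Two figures belong here, each with its own starting point. The calculation first offers a barrier of 5.4 kcal/mol in electronic energy above the separated molecules at B3LYP-D3(BJ)/def2-SVP in the gas phase. The main figure is a barrier of 12.8 kcal/mol in electronic energy with zero-point energy above the complex of the two partners at ωB97M-V/def2-TZVP//B3LYP-D3(BJ)/def2-SVP in the gas phase. The blind forecast of 8.0 kcal/mol for the barrier in electronic energy with zero-point energy above the complex of the two partners at ωB97M-V/def2-TZVP//B3LYP-D3(BJ)/def2-SVP in the gas phase turned out 4.8 kcal/mol too low.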